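A forecaster handed these structures would look at the bridge of two nitrogen atoms before anything else. The step is drawn as `C[C@H]1[C@H](CO)[C@@:5]2(C)[N:1]=[N:3][C@@H:6]1[N:4]=[N:9]2>>C[C@H]1[C@H](CO)[C:5](C)=[N:1][N:3]=[CH:6]1.[N:4]#[N:9]`. The step drawn here, read from left to right, is a retro-Diels-Alder loss of dinitrogen from the bicyclic adduct of an azine and an alkene.

Reading the labels, the six-membered ring runs through C5, N1, N3 and C6 and closes over the two ring carbons that carry a methyl group and a hydroxymethyl group. C5 bears a further methyl group and C6 a hydrogen. N4 and N9 span these two bridgeheads as a second nitrogen-nitrogen double bond. In the drawn change, C5-N9 and N4-C6 break. C5-N1 and C6-N3 rise to double bonds, N3-N1 drops to a single bond, and N9-N4 ends as the triple bond of dinitrogen.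

The forecaster reasoned that the bridge should leave easily because the unit of N1 and N3 stood ready to become part of the product's conjugated chain. The forecaster judged the loss of dinitrogen strongly exothermic, and it concluded that the transition state should come early. It expected both breaking bonds to be stretched at that point, and it guessed a length for each of them. It guessed a barrier for a facile step as well.

The calculation starts with the two bonds that the bridge must lose. It takes the bond at the methyl-bearing bridgehead from a C5-N9 distance of 1.48 Å at the reactant end of the path to a C5-N9 distance of 1.85 Å at the transition state. The forecast of 2.20 Å for C5-N9 is 0.35 Å longer than the calculated value. At the other bridgehead, the path runs from an N4-C6 distance of 1.47 Å at the reactant end of the path to an N4-C6 distance of 1.79 Å at the transition state. The forecast of 2.12 Å for N4-C6 is 0.33 Å longer than the calculated value. Read across the two bonds, C5-N9 at the transition state, 1.85 Å, is longer than N4-C6, 1.79 Å.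

The next question concerns energy: where the path ends, and how high it climbs on the way. Energies are given in free energy (harmonic, 1 M) at ωB97M-V/def2-TZVP//B3LYP-D3(BJ)/def2-SVP in the gas phase, unless something else is named, and a barrier is counted from the minimum at the reactant end of the path. The end of the path comes with a reaction energy of -43.9 kcal/mol in free energy (harmonic, 1 M) between the minima at the two ends of the path at ωB97M-V/def2-TZVP//B3LYP-D3(BJ)/def2-SVP in the gas phase. The path up to the transition state has a barrier in free energy (harmonic, 1 M) above the minimum at the reactant end of the path at ωB97M-V/def2-TZVP//B3LYP-D3(BJ)/def2-SVP in the gas phase that comes to 11.0 kcal/mol. The blind forecast of 26.0 kcal/mol for the barrier in free energy (harmonic, 1 M) above the minimum at the reactant end of the path at ωB97M-V/def2-TZVP//B3LYP-D3(BJ)/def2-SVP in the gas phase lies 15.0 kcal/mol over the calculated value.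

What remains is the look of the transition state, bond by bond. Charges are IAO charges and bond orders are Wiberg bond orders in the IAO basis, at B3LYP-D3(BJ)/def2-SVP. The two breaking bonds show a bond order of 0.53 for C5-N9 at the transition state and a bond order of 0.58 for N4-C6. As for progress along each bond, C5-N9 stands at 45% of its change in bond order, and N4-C6 stands at 41% of its change in bond order. The two breaking bonds have made 43% of their change in bond order on average. The ring bonds carry a bond order of 1.27 for C5-N1, a bond order of 1.27 for C6-N3 and a bond order of 1.54 for N3-N1. The departing nitrogen pair has a bond order of 2.35 for N9-N4. The calculation also yields a synchronicity of 0.95 at the transition state, and along the path the bonds change in one stage. On the position of this point along the path, the blind forecast that the transition state would be early does not hold: this is a central transition state.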